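Let us put on the board what the forecaster could see: the two drawn structures, the list of bonds that change, and the question asked. It saw no energy, no length, no geometry of the saddle point.

The reactant is `C/[C:6](N)=[N:9]\[NH:4][CH:3]=O`, an open chain, and the product is `C[C@:6]1(N)[N:9]([CH:3]=O)[NH:4]1`. We read the drawings side by side. In the reactant the formyl carbon C3 is bonded to N4, and C6 carries a methyl group, an amino group and a double bond to N9. In the product C6, N9 and N4 make a three-membered ring, and the formyl group stands on N9. So N4-C3 breaks, C3-N9 forms, N4-C6 forms, and C6-N9 drops to a single bond. The reacting atoms C3, N4, C6 and N9 form a ring of four atoms at the transition state.

Now the reasoning from the structures alone. The forecaster reasoned that closing a small ring from a conjugated open chain should cost a great deal of energy. It reasoned that the conjugation of both the amidine part and the acylated nitrogen would be given up. The forecaster pictured the formyl carbon bridging both nitrogens while N4 would reach over to C6. It thought that only the amino group on C6 could offer any help, so the barrier should be very high. The forecaster argued that a product so much above the reactant should give a late transition state. It therefore expected N4-C3 to be stretched a good deal and N4-C6 to be close to its final length.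

We turn to the geometry that the calculation gives. The saddle point shows N4-C6 at 1.53 Å and C3-N9 at 1.74 Å and N4-C3 at 1.55 Å at the transition state. To ask how much each bond has changed we need a convention: the bond orders are of Wiberg's kind, in the IAO basis and the charges are IAO charges, at B3LYP-D3(BJ)/def2-SVP on the data set's geometries. On the ring-closing bond, N4-C6 has made 79% of its change in bond order at the transition state. On the two bonds of the formyl shift, C3-N9 has made 44% of its change in bond order, and N4-C3 has made 42% of its change in bond order. Over all of them, the three forming and breaking bonds have made 55% of their change in bond order on average.

Next the energies, and again a convention: barriers are counted from the reactant as the data set optimised it on its own; unless something else is named they are given in electronic energy, in the gas phase, at B3LYP-D3/TZVP. The energies are the RGD1 data set's own, at B3LYP-D3/TZVP; the set assigned the saddle point to this reaction with a trained classifier and reports no path followed from it at a DFT level; bond orders and charges are ours, at B3LYP-D3(BJ)/def2-SVP on the data set's geometries. For the forward climb the calculation gives a barrier of 72.6 kcal/mol in electronic energy at B3LYP-D3/TZVP in the gas phase (above the reactant as the data set optimised it on its own). Between the two sides it gives a reaction energy of 32.5 kcal/mol in electronic energy at B3LYP-D3/TZVP in the gas phase (between the molecules of the two sides, each as the data set optimised it on its own). For the way back it gives a reverse barrier of 40.1 kcal/mol in electronic energy at B3LYP-D3/TZVP in the gas phase (above the product as the data set optimised it on its own).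

Now we go through the guesses one by one. On the height: the blind forecast of 62.0 kcal/mol for the barrier in electronic energy at B3LYP-D3/TZVP in the gas phase (above the reactant as the data set optimised it on its own) came out 10.6 kcal/mol too low. On the look of the saddle point: the blind forecast that the transition state would be late does not hold: this is a central transition state. On the ring-closing bond: the blind forecast of 1.75 Å for N4-C6 at the transition state came out 0.22 Å too long. On the bond to the formyl carbon: the forecast of 1.90 Å for N4-C3 came out 0.35 Å too long.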